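How far have the forming and breaking bonds of this step come at its saddle point, and how does that position compare with other steps of its class?

At the reactant end of the path, before any bond has started to change, stands the left side of `CCO[C:3](=[O:8])[N:5](C)[SiH3:4]>>CCO/[C:3]([O:8][SiH3:4])=[N:5]\C`. The step drawn here, read from left to right, is a 1,3-shift of a silyl group from nitrogen to oxygen.

The reactant is a carbamate, a single neutral molecule with an ethyl group on its ester oxygen. Its central carbon, C3, has three neighbours: the ethoxy oxygen, the carbonyl oxygen O8 and the nitrogen N5. C3 is joined to O8 by a double bond and to N5 by a single bond. O8 has C3 as its sole neighbour. N5 carries no hydrogen; its three neighbours are C3, the carbon of a methyl group and the silicon Si4. Si4 bears three hydrogens, and its fourth neighbour is N5. The migrating group therefore has no substituent beyond those hydrogens, and the two atoms it moves between, N5 and O8, are both bonded to C3.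

Four bonds change in this step. Si4-O8 forms as a new bond. Si4-N5 breaks. N5-C3 rises to a double bond. C3-O8 drops to a single bond. One bond thus forms and one breaks, while the other two change in order.

The product on the right is again a single neutral molecule, with the same atoms as the reactant. C3 still bears the ethoxy group, whose bonds are absent from those that change. O8 now links C3 to Si4, and Si4 still bears its three hydrogens. N5 has two neighbours, C3 and the methyl carbon, and the methyl group stays on N5 throughout. Neither side of the reaction carries a formal charge, and no carbon-carbon bond is made or lost.

At B3LYP-D3(BJ)/def2-SVP in the gas phase: electronic energies, counted from the minimum at the reactant end of the path; a bond's progress is the share made of its change in Wiberg bond order between the path's two ends. 19.4 kcal/mol up to the saddle point, +13.2 kcal/mol from end to end of the path. At the saddle point Si4-O8 measures 1.92 Å (bond order 0.45) and Si4-N5 measures 2.03 Å (bond order 0.45). 56%: so far, on the mean, the two forming and breaking bonds have come at the saddle point; over 46 steps of the class, computed alike, the median is 51%, and the middle eight tenths run from 48% to 55%: this step lies at the upper edge of that span. Cut in two at their median reaction energy, +9.2 kcal/mol, these steps part so: the less uphill half has its saddle points at a median of 49%, the other half at 53%: in this class the bonds have come less far at the saddle points of the less uphill steps; this step is of the more uphill half. Three classes computed alike, in the order of their median reaction energies, each with that median and with the median of how far the bonds have come at its saddle points: an allylboration of an aldehyde, 67 steps: -36.4 kcal/mol, 38%; a 1,3-dipolar cycloaddition of an azimine to an alkene, 45 steps: -26.9 kcal/mol, 39%; this step's class, 46 steps: +9.2 kcal/mol, 51%.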